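A: Read the groups from the drawing: `C(/C)(CC(C=C(C)C)=O)=C/C[C@@H]1COC(=O)[C:1]1=[CH2:9].[C:3](C)(C)C>>O=C1OC[C@@H](C/C=C(/CC(=O)C=C(C)C)C)[C:1]1[CH2:9][C:3](C)(C)C`. C9 is a methylene end with two hydrogens, double-bonded to the ring carbon C1. C1 carries the carbonyl carbon of the ring ester and a ring carbon bearing the long side chain. C3 is the radical carbon of the tert-butyl radical, with three methyl groups on it.

B: Which bonds change?

A: C9-C3 forms, and C9-C1 falls to a single bond. In the product, C1 carries the unpaired electron.

A: The drawing shows an addition of a carbon radical to the methylene carbon of an alkene that bears a carbonyl group.

B: What would one expect from the structures alone?

A: The forecaster reasoned that a nucleophilic radical and an electron-poor alkene should give a low intrinsic barrier. It thought that binding between the partners should be partly lost at the transition state. That loss would add to the barrier. It expected an early transition state, with C9-C3 remaining long. The forecaster reasoned that a clearly exothermic addition should place that distance toward the long side of the usual range.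

B: And the saddle point itself?

A: The computed structure shows C9-C3 of length 2.38 Å at the saddle, beside C9-C1 measuring 1.34 Å at the saddle point. For comparison, the reactant has a C9-C1 separation of 1.32 Å in the path's first minimum. The product has C9-C3 of length 1.55 Å at the path's end, alongside C9-C1 at 1.48 Å in the path's last minimum. The blind forecast of 2.37 Å for C9-C3 in the transition state is 0.01 Å shorter than the calculated value.

B: How high is the climb?

A: The measure is gas-phase electronic energy, from the partners' complex. A neural network potential named OrbMol v2 provided energies and structures. The calculation arrives at a barrier of 1.4 kcal/mol. The blind guess of 6.0 kcal/mol for the barrier lies 4.6 kcal/mol over the calculated value. The barrier counts from one conformer and arrangement of the partners, and a lower one is not ruled out.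

B: Where does the step finish?

A: The energy balance of the step is a -29.5 kcal/mol reaction energy from the first minimum to the last. The potential imitates ωB97M-V with def2-TZVPD.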